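The bonds to make and break I read from `Cl[C:6]1=[CH:7]CC[CH:5]=[CH:3]1.O=C(C(F)(F)F)[CH:1]=[CH2:9]>>O=C(C(F)(F)F)[C@@H:1]1[C@H:7]2CC[C@H:5]([CH:3]=[C:6]2Cl)[CH2:9]1`: C7-C1 forms and C5-C9 forms. As drawn, from left to right, this step is a Diels-Alder reaction. The diene is `Cl[C:6]1=[CH:7]CC[CH:5]=[CH:3]1` and the dienophile is `[CH2:9]=[CH:1]C(=O)C(F)(F)F`. C7 and C5 are the two ends of the diene. C1 and C9 are the two ends of the dienophile. C1 carries the trifluoroacetyl group, and C9 is its methylene end. So C7 takes C1 and C5 takes C9. Four more bonds change. C1-C9 drops to a single bond. C7-C6 and C3-C5 drop to single bonds. C6-C3 rises to a double bond. The chlorine stays on C6. The two methylene carbons of the diene ring stay as they are, so the product has three two-carbon bridges between C5 and C7.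

Now the saddle point. There the reacting atoms form a ring of six atoms, and the shape is endo, with the trifluoroacetyl carbonyl group s-cis to the C1-C9 double bond. The saddle point and the minima on both sides were optimised at B3LYP-D3(BJ)/def2-SVP. Every other level here is a single point on those geometries. Here the level is B3LYP-D3(BJ)/def2-SVP in the gas phase, energies are told in electronic energy and a barrier is measured from the separated molecules, save where something else is named.

I have three questions. What does a change of level do to the barrier of this one saddle point? How high is that barrier at each level? What is the reaction energy at each level?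

I take the shifts one at a time. Going from B3LYP-D3(BJ)/def2-SVP to B3LYP/6-31G(d)//B3LYP-D3(BJ)/def2-SVP, in electronic energy in the gas phase, raises the barrier, counted from the separated molecules, by 12.5 kcal/mol. Now the remaining one: going from B3LYP-D3(BJ)/def2-SVP to M06-2X/def2-TZVP//B3LYP-D3(BJ)/def2-SVP, in electronic energy in the gas phase, raises the barrier, counted from the separated molecules, by 7.5 kcal/mol.

Now I want the heights themselves. The barrier in electronic energy above the separated molecules in the gas phase, always with the saddle point and the minima on both sides as optimised at B3LYP-D3(BJ)/def2-SVP, comes to 5.3 kcal/mol at B3LYP-D3(BJ)/def2-SVP, 17.8 kcal/mol at B3LYP/6-31G(d) and 12.8 kcal/mol at M06-2X/def2-TZVP.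

The last question concerns the two ends of the path. I write the three entries down one by one. The calculation finds a reaction energy that comes to -38.8 kcal/mol in electronic energy between the separate, relaxed molecules of the two sides at B3LYP-D3(BJ)/def2-SVP in the gas phase. My second entry is a reaction energy that comes to -27.7 kcal/mol in electronic energy between the separate, relaxed molecules of the two sides at B3LYP/6-31G(d)//B3LYP-D3(BJ)/def2-SVP in the gas phase. My third entry is a reaction energy that comes to -36.4 kcal/mol in electronic energy between the separate, relaxed molecules of the two sides at M06-2X/def2-TZVP//B3LYP-D3(BJ)/def2-SVP in the gas phase.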